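Which bonds have to be made and broken in `C[c:9]1[n:1][n:2][cH:5][n:4][n:11]1.C/[CH:3]=[CH:8]/[N+](=O)[O-]>>C[C@@:9]12[N:1]=[N:2][C@@H:5]([N:4]=[N:11]1)[C@@H:3](C)[C@@H:8]2[N+](=O)[O-]`, and how high is the barrier of this step? The step drawn here, read from left to right, is a Diels-Alder reaction of an azine with an alkene.

The bonds to be made are C9-C8 and C5-C3: each forms between the azine and the alkene. No bond breaks; every other change is a change of bond order. The azine is a tetrazine, a six-membered ring of C9, N1, N2, C5, N4 and N11, with its four nitrogens standing as two adjacent pairs, N1-N2 and N11-N4. C9 carries a methyl group and C5 a hydrogen, and these two carbons lie opposite each other across the ring. The alkene is a nitropropene: C8 bears the nitro group and a hydrogen, C3 bears a methyl group and a hydrogen, and the nitro and methyl groups stand trans across the C8-C3 double bond. The nitro group is drawn with a formal positive charge on its nitrogen and a formal negative charge on one oxygen. The methyl-bearing ring carbon C9 is thus joined to the nitro-bearing carbon C8, and the ring carbon C5 to the methyl-bearing carbon C3. Each of C9-N11, C9-N1, N4-C5 and N2-C5 drops to a single bond. Each of N1-N2 and N11-N4 rises to a double bond. In the alkene, C8-C3 drops to a single bond. The product is a bicyclic cage in which three bridges of two atoms each link C9 and C5: N1-N2, N11-N4 and C8-C3. C9 now bears its methyl group, N1, N11 and C8; C5 bears its hydrogen, N2, N4 and C3.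

Both barriers are electronic energies in the gas phase, counted from the separated molecules, on geometries from B3LYP-D3(BJ)/def2-SVP. The barrier of this step: 12.7 kcal/mol at B3LYP-D3(BJ)/def2-SVP; 17.3 kcal/mol at ωB97M-V/def2-TZVP; the move, +4.6 kcal/mol. The class's own record, 221 steps computed alike: a median move of +4.2 kcal/mol, eight of ten from +3.2 kcal/mol to +6.0 kcal/mol: this step lies inside that span. For a next step of this class computed alike: add the class's median to the barrier at B3LYP-D3(BJ)/def2-SVP and allow for 1.8 kcal/mol: so near the sum came to the barrier at ωB97M-V/def2-TZVP in eight of ten or more of these steps. Tried on this step: 16.9 kcal/mol expected, 17.3 kcal/mol found at ωB97M-V/def2-TZVP: off by 0.4 kcal/mol, inside the allowance.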